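Bonds to make in `C[C:5](=[O:9])[CH:2]=[C:7]=[O:6].C[C:4](c1ccc([N+](=O)[O-])cc1)=[O:10]>>C[C:5]1=[CH:2][C:7](=[O:6])[O:10][C@:4](C)(c2ccc([N+](=O)[O-])cc2)[O:9]1`: O9-C4 and C7-O10. Nothing breaks outright as drawn; the other drawn changes are changes of bond order.

Take the left partner, an acetylketene. Reading along its chain, O9 is double-bonded to C5, C5 carries a methyl group and a single bond to C2, C2 is double-bonded to C7, and C7 is double-bonded to O6. So O9, C5, C2 and C7 make a chain of four atoms, with O9 and C7 as its two ends.

The right partner is a ketone: C4 is double-bonded to O10 and carries a methyl group and the nitrophenyl group.

Now the connections, which are easy to swap in these notes. O9 goes to C4, and O10 goes to C7. The ketone's two atoms therefore bridge the ends of the chain, and a ring closes. Counting round it gives O9, C5, C2, C7, O10 and C4: six ring atoms, and the product is a dioxinone.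

Bookkeeping for the drawn bonds: C5-C2 rises to a double bond, while O9-C5, C2-C7 and C4-O10 each drop to a single bond.

Then atom by atom, in the product. C4 has four single bonds, to O9, O10, the methyl carbon and the nitrophenyl group, and it is drawn as a stereocentre. Both ring oxygens sit on it. C7 carries O6 as a carbonyl oxygen and also holds O10, so the ring contains an ester group. C5 keeps its methyl group and holds O9 by a single bond. The nitrophenyl group takes no part in the bond changes as drawn.

How high is the barrier to this ring closure?

No structure was relaxed in a solvent: each number there rests on single points at the gas-phase geometries and is set against the gas phase; energies are electronic, at B3LYP-D3(BJ)/def2-SVP, the barrier counted from the complex of the two partners; 0.5 kcal/mol or less counts as about the same.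

For this step the calculation finds a barrier of 8.5 kcal/mol in the gas phase.

Acetonitrile raises the barrier by 1.9 kcal/mol in the conductor-like model and raises it by 1.3 kcal/mol in SMD.

Toluene raises the barrier by 1.1 kcal/mol in the conductor-like model and raises it by 0.2 kcal/mol in SMD: the second counts as about the same as in the gas phase.

In the conductor-like model the barrier comes out 0.8 kcal/mol higher in acetonitrile than in toluene.

By charge is meant the IAO charge.

The labelled atoms are, as drawn, C5 and O9 of the acetyl carbonyl, C2 between C5 and C7, C7 and its oxygen O6 of the ketene, and C4 and O10 of the ketone carbonyl; at them O9-C4 and C7-O10 form, C5-C2 rises to a double bond, and O9-C5, C2-C7 and C4-O10 each drop to a single bond.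

At the transition state the labelled atoms bear about as much charge, signs aside, as at the reactant end of the path.

In every 100 steps computed alike whose labelled atoms bear about as much charge, signs aside, at the transition state, acetonitrile in the conductor-like model lowers the barrier in 46, raises it in 18 and leaves it about the same in 36: this step belongs to the 18 with the higher barrier; in SMD acetonitrile raises this step's barrier.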